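Let me read the structures. In `O=[C:3]=[C:8](F)F`, C8 carries two fluorine atoms and is double-bonded to C3, and C3 carries the oxygen. The partner is `[CH:1]#[C:4]C(F)(F)F`: C4 bears the trifluoromethyl group and C1 bears a hydrogen. The reaction as drawn is `O=[C:3]=[C:8](F)F.FC(F)(F)[C:4]#[CH:1]>>O=[C:3]1[C:8](F)(F)[CH:1]=[C:4]1C(F)(F)F`. C8-C1 forms. C3-C4 forms. The product holds a four-membered ring.

Now the second member. `N#CC[C:8](=[C:3]=O)CC#N` meets the same partner, and two cyanomethyl groups stand on C8 where the fluorines stood. That is the one change. It sits directly on an atom that gains a bond, and C3, its neighbour, gains a bond too.

I have three questions. How high is each barrier? Does the change reach C8-C1 alone, or C3-C4 as well? Where does each step end?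

I need energies now. The level is ωB97M-V/def2-TZVP//B3LYP-D3(BJ)/def2-SVP in the gas phase, the energies are given in electronic energy and a barrier is counted from the separated molecules, unless something else is named. I take the fluoro member and then the cyanomethyl member. Going from the fluoro member to the cyanomethyl member raises the barrier in electronic energy above the separated molecules at ωB97M-V/def2-TZVP//B3LYP-D3(BJ)/def2-SVP in the gas phase by 16.8 kcal/mol, from 13.0 kcal/mol to 29.8 kcal/mol.

Next I open each transition state. The changed group stands on C8. I begin with C8-C1. C8-C1 at the transition state of the fluoro member, 2.83 Å, is longer than that bond at the transition state of the cyanomethyl member, 2.75 Å. I note that and turn to C3-C4. C3-C4 at the transition state of the fluoro member, 1.98 Å, is longer than that bond at the transition state of the cyanomethyl member, 1.70 Å.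

Distances are one thing. I also want bond orders. Bond orders are Wiberg bond orders in the IAO basis, at B3LYP-D3(BJ)/def2-SVP. How far has each new bond come? C8-C1 gets my attention again. The share of its change in bond order that C8-C1 has made at the transition state of the cyanomethyl member, 22%, is larger than that at the transition state of the fluoro member, 12%. Then C3-C4. The share of its change in bond order that C3-C4 has made at the transition state of the cyanomethyl member, 60%, is larger than that at the transition state of the fluoro member, 33%.

Which bond is further along inside each member? At the transition state of the fluoro member, C3-C4 is further along than C8-C1, and at the transition state of the cyanomethyl member, C3-C4 is further along than C8-C1. Where does each transition state sit on its path? The transition state of the fluoro member is early, and the transition state of the cyanomethyl member is central.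

Now the end of the step. The reaction energy in electronic energy between the separate, relaxed molecules of the two sides at ωB97M-V/def2-TZVP//B3LYP-D3(BJ)/def2-SVP in the gas phase for the fluoro member, -73.3 kcal/mol, is lower than that for the cyanomethyl member, -47.4 kcal/mol.

I return to the barriers for one further pair. The barrier in electronic energy above the separated molecules at B3LYP-D3(BJ)/def2-SVP in the gas phase for the cyanomethyl member, 21.4 kcal/mol, is higher than that for the fluoro member, 7.5 kcal/mol.

Does the barrier go along with the C8-C1 distance at the transition state?

In this pair the lower barrier in electronic energy above the separated molecules at ωB97M-V/def2-TZVP//B3LYP-D3(BJ)/def2-SVP in the gas phase goes with the longer C8-C1 distance at the transition state.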